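Which bonds have to be made and broken in this step: `CC(=O)Oc1cccc[c:8]1[O:1]/[CH:7]=[N:6]/C>>CC(=O)Oc1cccc[c:8]1[N:6](C)[CH:7]=[O:1]`?

The step drawn here, read from left to right, is a Chapman rearrangement.

The new bond is C8-N6, and the bond that is lost is C8-O1. Take the left side first. The reactant is a benzene ring with two oxygen substituents on neighbouring carbons. One of them belongs to an acetate ester, and its oxygen joins the ring to an acetyl group. The other is O1, which sits on ring carbon C8 and links it to C7. C7 carries one hydrogen and is drawn double-bonded to N6, and N6 carries a methyl group. This stretch of the molecule is an imidate.

On the right stands a molecule that is an aryl acetate and a formamide in one. N6 is bonded to three partners: ring carbon C8, the methyl group and C7. C7 keeps its hydrogen, and O1 is bonded to C7 alone. O1-C7 rises to a double bond, and C7-N6 drops to a single bond. C8 has three partners on each side: its two ring neighbours and one further atom, O1 on the left and N6 on the right.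

One set of geometries, optimised at B3LYP-D3(BJ)/def2-SVP, serves both levels; reaction energies are differences between the reactant and the product, each at its lowest located minimum; electronic energies in the gas phase are used throughout. This step's reaction energy is -20.2 kcal/mol at M06-2X/def2-TZVP and -21.2 kcal/mol at ωB97M-V/def2-TZVP: the reaction energy shifts by -1.0 kcal/mol. Within the class, over 151 counted steps, shifts run from -1.7 kcal/mol to -0.7 kcal/mol in eight cases of ten, with a median of -1.2 kcal/mol; among those counted, this step lies inside that span. Given a further step of the class, take 1.2 kcal/mol off the value at M06-2X/def2-TZVP, and the result estimates its reaction energy at ωB97M-V/def2-TZVP, with a margin of 0.5 kcal/mol, as far as that span reaches from the median; that margin is on the change of level alone. Worked on this step, -20.2 kcal/mol less 1.2 kcal/mol makes -21.4 kcal/mol; the value computed at ωB97M-V/def2-TZVP is -21.2 kcal/mol, 0.2 kcal/mol away, inside the margin.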